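Question: how does `C[N:11]1C[C:4]1([OH:9])[CH:5]=[O:8]` react with `C=[CH2:3]` to give `C=CN(C)CC(=O)CO`, in what sequence do the bonds change, and how high is the barrier?

Three bonds have to be made and three have to be broken. N11-C3 forms, C5-H3 forms and O8-H9 forms. C3-H3 breaks, N11-C4 breaks and O9-H9 breaks. The labelled reaction is `C[N:11]1C[C:4]1([OH:9])[CH:5]=[O:8].C=[CH2:3]>>C=[CH:3][N:11](C)C[C:4](=[O:9])[CH2:5][OH:8]`. In the reactant `C[N:11]1C[C:4]1([OH:9])[CH:5]=[O:8]`, N11 and C4 are two members of a three-membered ring. C4 carries the hydroxyl group, O9 with H9, and the aldehyde group, C5 with O8. In the product the small ring is open. C4-O9 rises to a double bond, and C5-O8 drops to a single bond. Ethene gives up H3 from C3 and takes N11 in its place, so its double bond is still there in the product, now next to nitrogen. The reacting atoms form a ring of eight atoms at the transition state.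

What is open? Where on the path does the transition state lie? Do the six bonds change together or one after the other? What does the climb cost?

Two conventions come in here. For the bonds, the charges are IAO charges and the bond orders are of Wiberg's kind, in the IAO basis. For the energies, energies are given in electronic energy at B3LYP-D3(BJ)/def2-SVP in the gas phase, unless something else is named, and a barrier is counted from the complex of the two partners.

The place of the saddle point is settled at once: the transition state lies at 38% of the stretch of the path in which the bonds change. There, look at nitrogen, which holds both C3 and C4, and at H3 between its two carbon atoms: 38% into the stretch of the path in which the bonds change, the electronic energy at B3LYP-D3(BJ)/def2-SVP in the gas phase stands at 52.3 kcal/mol above the complex of the two partners; C5-H3 is 1.64 Å long (bond order 0.25), N11-C3 is 1.51 Å long (0.86), O8-H9 is 1.91 Å long (0.09), C3-H3 is 1.25 Å long (0.63), N11-C4 is 1.59 Å long (0.71), O9-H9 is 0.99 Å long (0.75). Judged by how far the bond changes have come, the transition state is early.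

Now the sequence. On the side of ethene, along the path N11-C3 changes before C3-H3. For the hydrogen that leaves C3, along the path C3-H3 and C5-H3 change together. For the hydroxyl hydrogen, along the path C5-H3 changes before O9-H9, and along the path O8-H9 and O9-H9 change together. For the opening of the small ring, along the path C5-H3 changes before N11-C4. As a whole, the path runs in one stage.

What remains to be looked at is the product end, and there above all H9 between its two oxygen atoms and the distance from nitrogen to C4: 99% into the stretch of the path in which the bonds change, the electronic energy at B3LYP-D3(BJ)/def2-SVP in the gas phase stands at 13.5 kcal/mol below the complex of the two partners; C5-H3 is 1.10 Å long (bond order 0.92), N11-C3 is 1.40 Å long (1.05), O8-H9 is 0.98 Å long (0.79), C3-H3 is 2.32 Å long (0.01), N11-C4 is 2.03 Å long (0.19), O9-H9 is 1.89 Å long (0.07).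

Finally the height of the climb. The geometry's own level yields a 52.3 kcal/mol barrier in electronic energy above the complex of the two partners at B3LYP-D3(BJ)/def2-SVP in the gas phase. On the same geometries the second level comes to a 63.0 kcal/mol barrier in electronic energy above the complex of the two partners at ωB97M-V/def2-TZVP//B3LYP-D3(BJ)/def2-SVP in the gas phase.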